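`COC(OC)[C:2]1=[CH:1][CH:3]=[CH:10][CH2:8][S:6](=O)(=O)[CH2:9]1`

Let us put the structures on the board and look at what stands around the sulfur. S6 carries two oxygens and is bonded to two methylene carbons, C8 and C9. C9 is bonded to C2, and C2 bears a carbon with two methoxy groups on it. C2 also has a double bond to C1. C8 is bonded to C10, a ring carbon with one hydrogen and a double bond to C3. The ring of the reactant has seven atoms. Here is the step as we draw it: `COC(OC)[C:2]1=[CH:1][CH:3]=[CH:10][CH2:8][S:6](=O)(=O)[CH2:9]1>>COC(OC)[C:2](/[CH:1]=[CH:3]\[CH:10]=[CH2:8])=[CH2:9].O=[S:6]=O`.

As drawn, from left to right, this step is a cheletropic loss of sulfur dioxide from a 2,7-dihydrothiepine 1,1-dioxide to a hexa-1,3,5-triene whose middle double bond is cis along the chain.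

Reading the two sides against each other, C8-S6 and C9-S6 break, and S6 leaves with its two oxygens. In the carbon chain that stays behind, C2-C9, C3-C1 and C8-C10 rise to a double bond, while C1-C2 and C10-C3 drop to a single bond.

How high is the saddle point between these two ends? Which number do we write down once the kind of energy changes? And where does that number go on the same geometries at other levels?

We need a convention before we write anything: barriers are counted from the reactant at its lowest located minimum; unless something else is named they are given in electronic energy, in the gas phase, at ωB97M-V/def2-TZVP//B3LYP-D3(BJ)/def2-SVP. On that convention the saddle point stands at a barrier of 36.2 kcal/mol in electronic energy above the reactant at its lowest located minimum at ωB97M-V/def2-TZVP//B3LYP-D3(BJ)/def2-SVP in the gas phase.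

Now we walk through the kinds of energy for this same saddle point. With zero-point energy included, we write a barrier of 33.6 kcal/mol in electronic energy with zero-point energy above the reactant at its lowest located minimum at ωB97M-V/def2-TZVP//B3LYP-D3(BJ)/def2-SVP in the gas phase. The enthalpy column carries a barrier of 34.1 kcal/mol in enthalpy above the reactant at its lowest located minimum at ωB97M-V/def2-TZVP//B3LYP-D3(BJ)/def2-SVP in the gas phase. Harmonic free energy brings us to a barrier of 32.7 kcal/mol in free energy (harmonic, 1 atm) above the reactant at its lowest located minimum at ωB97M-V/def2-TZVP//B3LYP-D3(BJ)/def2-SVP in the gas phase. Treating the low modes after Grimme, we have a barrier of 32.8 kcal/mol in free energy (low modes after Grimme, 1 atm) above the reactant at its lowest located minimum at ωB97M-V/def2-TZVP//B3LYP-D3(BJ)/def2-SVP in the gas phase.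

A standard state fixes the concentration at which a dissolved species is counted when its free energy is quoted. The harmonic column then carries a barrier of 32.7 kcal/mol in free energy (harmonic, 1 M) above the reactant at its lowest located minimum at ωB97M-V/def2-TZVP//B3LYP-D3(BJ)/def2-SVP in the gas phase. The column with the low modes after Grimme carries a barrier of 32.8 kcal/mol in free energy (low modes after Grimme, 1 M) above the reactant at its lowest located minimum at ωB97M-V/def2-TZVP//B3LYP-D3(BJ)/def2-SVP in the gas phase.

Next we leave the geometries alone and change the level. Keeping the structures of the saddle point and of the minima on both sides as B3LYP-D3(BJ)/def2-SVP gave them, the barrier in electronic energy above the reactant at its lowest located minimum in the gas phase is 19.8 kcal/mol at B3LYP-D3(BJ)/def2-SVP, 29.8 kcal/mol at M06-2X/6-311+G(d,p), 31.5 kcal/mol at M06-2X/6-31G(d) and 36.2 kcal/mol at ωB97M-V/def2-TZVP. We mark the shifts on the board as well. Going from B3LYP-D3(BJ)/def2-SVP to M06-2X/6-311+G(d,p)//B3LYP-D3(BJ)/def2-SVP, in electronic energy in the gas phase, raises the barrier, counted from the reactant at its lowest located minimum, by 10.0 kcal/mol. Likewise, going from B3LYP-D3(BJ)/def2-SVP to M06-2X/6-31G(d)//B3LYP-D3(BJ)/def2-SVP, in electronic energy in the gas phase, raises the barrier, counted from the reactant at its lowest located minimum, by 11.7 kcal/mol.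

Where does the step lead?

The path has a reaction energy of 8.6 kcal/mol in electronic energy between the minima at the two ends of the path at B3LYP-D3(BJ)/def2-SVP in the gas phase.

It also has a reaction energy of 19.0 kcal/mol in electronic energy between the minima at the two ends of the path at ωB97M-V/def2-TZVP//B3LYP-D3(BJ)/def2-SVP in the gas phase.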